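Given `CN(C)C(=O)[CH:4]=[N+:1]=[N-:5]` and `C1CC1[C:3]#[CH:8]`, which ring closures are open to this pair, and what does the calculation say about each of them?

Both paths start from these same two molecules, and they differ in which end of the triple bond meets which end of the diazo unit. In the first molecule, C4 carries the dimethylamide group and one hydrogen, N1 is the central nitrogen and N5 is the terminal nitrogen. In the second molecule, C3 carries the cyclopropyl group and C8 carries one hydrogen.

The substituted carbon at carbon path is drawn as `CN(C)C(=O)[CH:4]=[N+:1]=[N-:5].C1CC1[C:3]#[CH:8]>>CN(C)C(=O)[C@H:4]1[N:1]=[N:5][CH:8]=[C:3]1C1CC1`. Here the new bonds are C4-C3 and N5-C8, and a ring of five atoms closes to give `CN(C)C(=O)[C@H:4]1[N:1]=[N:5][CH:8]=[C:3]1C1CC1`. In this ring the cyclopropyl group stands on C3, which is bonded to C4, and C8 is bonded to N5.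

The substituted carbon at nitrogen path is drawn as `CN(C)C(=O)[CH:4]=[N+:1]=[N-:5].C1CC1[C:3]#[CH:8]>>CN(C)C(=O)[C@H:4]1[N:1]=[N:5][C:3](C2CC2)=[CH:8]1`. Here the new bonds are C4-C8 and N5-C3, and the ring of five atoms in `CN(C)C(=O)[C@@H:4]1[CH:8]=[C:3](C2CC2)[N:5]=[N:1]1` has the cyclopropyl group on C3, now bonded to N5, while C8 is bonded to C4. On both paths C4-N1 drops to a single bond and C3-C8 drops to a double bond.

The same atoms therefore enter both rings, and only the pairing differs. Three questions are open. How far have the new bonds come at each transition state? What barrier does each path have? Does the calculation name a winner?

Both transition states hold the reacting atoms in a ring of five atoms, and in both the amide carbonyl group is s-trans to the reacting C4-N1 double bond. By bond order is meant the Wiberg bond order in the IAO basis, by charge the IAO charge, at B3LYP-D3(BJ)/def2-SVP. Taking the pair of bonds that closes the ring, C4-C3 has covered 30% of the way to its product bond order at the transition state of the substituted carbon at carbon path, and N5-C8 has covered 25% of the way to its product bond order. Across the fork, C4-C8 has covered 31% of the way to its product bond order at the transition state of the substituted carbon at nitrogen path, and N5-C3 has covered 23% of the way to its product bond order. As for the position on the path, the transition state is early in both paths.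

Now the barriers. What follows is electronic energy at ωB97M-V/def2-TZVP on geometries from B3LYP-D3(BJ)/def2-SVP in the gas phase, with each barrier counted from the separated molecules, wherever nothing else is named. Each path has its barrier, and the two stand side by side: the barrier in electronic energy above the separated molecules at ωB97M-V/def2-TZVP//B3LYP-D3(BJ)/def2-SVP in the gas phase on the substituted carbon at carbon path, 20.5 kcal/mol, and that on the substituted carbon at nitrogen path, 20.7 kcal/mol, are about the same. Written as a gap, the barrier in electronic energy above the separated molecules at ωB97M-V/def2-TZVP//B3LYP-D3(BJ)/def2-SVP in the gas phase of the substituted carbon at nitrogen path and that of the substituted carbon at carbon path lie 0.2 kcal/mol apart, which counts as about the same. For the verdict, the substituted carbon at carbon path and the substituted carbon at nitrogen path lie too close to name a winner.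

What do the atoms carry at the two transition states? On the diazo side, the two paths are about the same in the charge on C4 and the charge on N5, all at the transition state. The alkyne carbons are where the pairing differs between the paths, and each of them meets a different partner on each path. These two carbons carry -0.04 e on C3 at the transition state of the substituted carbon at carbon path and -0.27 e on C8. Across the fork they carry -0.26 e on C8 at the transition state of the substituted carbon at nitrogen path and -0.06 e on C3.

What of the two products, which differ only in the place of the cyclopropyl group on the ring? The reaction energy in electronic energy between the separate, relaxed molecules of the two sides at ωB97M-V/def2-TZVP//B3LYP-D3(BJ)/def2-SVP in the gas phase on the substituted carbon at carbon path, -50.5 kcal/mol, and that on the substituted carbon at nitrogen path, -50.5 kcal/mol, are about the same. A second pair of barriers stands beside the one already given: the barrier in electronic energy above the separated molecules at B3LYP-D3(BJ)/def2-SVP in the gas phase on the substituted carbon at carbon path, 15.5 kcal/mol, and that on the substituted carbon at nitrogen path, 16.1 kcal/mol, are about the same.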